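Bonds: in `CCC[C:5]([N-:4][N+:8]#[C:1]C)=[O:3]>>CCC[c:5]1[n:4][n:8][c:1](C)[o:3]1` the one bond to make is C1-O3, and the drawing breaks none. N4-C5 rises to a double bond and C5-O3 drops to a single bond. C1-N8 starts as a triple bond, with the positive charge on N8 and the negative charge on N4, and ends as a bond inside the ring. O3 is the carbonyl oxygen and C1 carries the methyl group; joining them closes the chain O3, C5, N4, N8, C1. The propyl group on C5 stays a spectator. The product is a five-membered ring with two adjacent nitrogens.

As drawn, from left to right, this step is a ring closure of an N-acyl nitrile imine to a 1,3,4-oxadiazole.

Open points for me: how high is the saddle point above the reactant, and which number do I call the barrier? Does the answer move when I change the kind of energy, and does it move when I change the zero?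

Ground rule first: the level is ωB97M-V/def2-TZVP//B3LYP-D3(BJ)/def2-SVP in the gas phase and the energies are given in electronic energy, unless something else is named; a barrier is counted from the reactant at its lowest located minimum. On that footing the saddle point stands at a 4.9 kcal/mol barrier in electronic energy above the reactant at its lowest located minimum at ωB97M-V/def2-TZVP//B3LYP-D3(BJ)/def2-SVP in the gas phase. Everything below starts from this figure.

Now up the ladder of kinds. Zero-point energy comes in, and the calculation places the saddle point at a 4.5 kcal/mol barrier in electronic energy with zero-point energy above the reactant at its lowest located minimum at ωB97M-V/def2-TZVP//B3LYP-D3(BJ)/def2-SVP in the gas phase. Going from electronic energy to electronic energy with zero-point energy at B3LYP-D3(BJ)/def2-SVP in the gas phase moves the barrier, counted from the reactant at its lowest located minimum, by 0.4 kcal/mol, which counts as about the same. The enthalpy is the next rung, with a 4.0 kcal/mol barrier in enthalpy above the reactant at its lowest located minimum at ωB97M-V/def2-TZVP//B3LYP-D3(BJ)/def2-SVP in the gas phase. Going from electronic energy to enthalpy at B3LYP-D3(BJ)/def2-SVP in the gas phase moves the barrier, counted from the reactant at its lowest located minimum, by 0.9 kcal/mol, which counts as about the same.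

The free energy of activation is the difference in Gibbs energy between the transition state and the reactant, the quantity that goes into the rate constant.

The harmonic treatment yields a 5.5 kcal/mol barrier in free energy (harmonic, 1 atm) above the reactant at its lowest located minimum at ωB97M-V/def2-TZVP//B3LYP-D3(BJ)/def2-SVP in the gas phase. Going from electronic energy to free energy (harmonic, 1 atm) at B3LYP-D3(BJ)/def2-SVP in the gas phase moves the barrier, counted from the reactant at its lowest located minimum, by 0.6 kcal/mol, which counts as about the same. Treating the low modes separately yields a 5.1 kcal/mol barrier in free energy (low modes after Grimme, 1 atm) above the reactant at its lowest located minimum at ωB97M-V/def2-TZVP//B3LYP-D3(BJ)/def2-SVP in the gas phase. Going from electronic energy to free energy (low modes after Grimme, 1 atm) at B3LYP-D3(BJ)/def2-SVP in the gas phase moves the barrier, counted from the reactant at its lowest located minimum, by 0.2 kcal/mol, which counts as about the same. The standard state is the final switch, with a 5.5 kcal/mol barrier in free energy (harmonic, 1 M) above the reactant at its lowest located minimum at ωB97M-V/def2-TZVP//B3LYP-D3(BJ)/def2-SVP in the gas phase for the harmonic treatment and a 5.1 kcal/mol barrier in free energy (low modes after Grimme, 1 M) above the reactant at its lowest located minimum at ωB97M-V/def2-TZVP//B3LYP-D3(BJ)/def2-SVP in the gas phase for the low-mode treatment.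

Remaining question: the zero. The step has one reactant molecule, so there is no complex to count from. The reactant end of the path is a minimum of its own, and from it the climb comes out as a 4.5 kcal/mol barrier in electronic energy above the minimum at the reactant end of the path at ωB97M-V/def2-TZVP//B3LYP-D3(BJ)/def2-SVP in the gas phase.

Where does the step lead? The step shows a -41.2 kcal/mol reaction energy in electronic energy between the minima at the two ends of the path at ωB97M-V/def2-TZVP//B3LYP-D3(BJ)/def2-SVP in the gas phase. It shows a -32.5 kcal/mol reaction energy in electronic energy between the minima at the two ends of the path at B3LYP-D3(BJ)/def2-SVP in the gas phase.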